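`c1ccc(Cc2cccc[n:5]2)cc1.[CH2:9]1[O:1][O:3]1`

Exam question: how high is the barrier of the step below at three levels of theory, and how far do the levels differ on this one saddle point?

In the first molecule the nitrogen N5 belongs to a six-membered pyridine ring, and the ring carbon next to N5 carries a benzyl group, a methylene bridge to a phenyl ring. The other ring carbon next to N5 bears a hydrogen. The second molecule is a three-membered ring of one carbon and two oxygens: C9 carries two hydrogens and is bonded to O1 and O3, which are also bonded to each other. The reaction as drawn is `c1ccc(Cc2cccc[n:5]2)cc1.[CH2:9]1[O:1][O:3]1>>c1ccc(Cc2cccc[n+:5]2[O-:1])cc1.[CH2:9]=[O:3]`. As drawn, from left to right, this step is an oxidation of a pyridine at nitrogen to its N-oxide by a dioxirane.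

On the right, N5 carries O1, with a formal positive charge on N5 and a formal negative charge on O1. Reading across the arrow, N5-O1 forms, O1-O3 breaks and O1-C9 breaks. One bond forms, two break, and the three-membered ring is lost. C9 and O3 remain as a small molecule of their own, in which O3-C9 rises to a double bond. The benzyl group stands on the same ring carbon on both sides.

The saddle point and the minima on both sides were optimised at B3LYP-D3(BJ)/def2-SVP in the gas phase. Every other level is a single point on those same structures. How high does the saddle point stand above the separated molecules? What reaction energy goes with the step? How far does each number differ from level to level?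

Unless the sentence names something else, read every energy as electronic energy at B3LYP-D3(BJ)/def2-SVP in the gas phase and every barrier as measured from the separated molecules.

The geometry's own level comes first. The step has a 4.3 kcal/mol barrier in electronic energy above the separated molecules at B3LYP-D3(BJ)/def2-SVP in the gas phase. For its two sides the calculation gives a reaction energy that comes to -36.7 kcal/mol in electronic energy between the separate, relaxed molecules of the two sides at B3LYP-D3(BJ)/def2-SVP in the gas phase.

The next level keeps the same structures. The step now has an 18.4 kcal/mol barrier in electronic energy above the separated molecules at M06-2X/6-31G(d)//B3LYP-D3(BJ)/def2-SVP in the gas phase. Its two sides come out with a reaction energy that comes to -26.9 kcal/mol in electronic energy between the separate, relaxed molecules of the two sides at M06-2X/6-31G(d)//B3LYP-D3(BJ)/def2-SVP in the gas phase. Going from B3LYP-D3(BJ)/def2-SVP to M06-2X/6-31G(d)//B3LYP-D3(BJ)/def2-SVP, in electronic energy in the gas phase, raises the barrier, counted from the separated molecules, by 14.1 kcal/mol.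

The last level keeps them too. Here the step has a 20.0 kcal/mol barrier in electronic energy above the separated molecules at M06-2X/def2-TZVP//B3LYP-D3(BJ)/def2-SVP in the gas phase. The two sides come out with a reaction energy that comes to -28.5 kcal/mol in electronic energy between the separate, relaxed molecules of the two sides at M06-2X/def2-TZVP//B3LYP-D3(BJ)/def2-SVP in the gas phase. Going from B3LYP-D3(BJ)/def2-SVP to M06-2X/def2-TZVP//B3LYP-D3(BJ)/def2-SVP, in electronic energy in the gas phase, raises the barrier, counted from the separated molecules, by 15.7 kcal/mol. Outside that comparison, ωB97M-V/def2-TZVP, which benchmarks usually find more accurate, gives this step a barrier of 16.8 kcal/mol and a reaction energy of -28.9 kcal/mol on the same geometries.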